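`CCCCN(CC)c1nc(C)[n:2][c:7]2c1n[cH:8][n:1]2-[c:10]1[c:6]([O:5]C)cc(OC)c[c:9]1[Br:3]`

A: The bond N1-C10 is the one that turns in `CCCCN(CC)c1nc(C)[n:2][c:7]2c1n[cH:8][n:1]2-[c:10]1[c:6]([O:5]C)cc(OC)c[c:9]1[Br:3]`.

B: What sits at each end of it?

A: N1 belongs to a five-membered ring fused to a six-membered ring. That six-membered ring carries a methyl group and an amino nitrogen with a butyl group and an ethyl group. C10 belongs to a benzene ring with two methoxy groups and a bromine.

B: What happens here is a biaryl-type turn through the plane.

A: What flanks the axis?

B: Of the four atoms beside the axis, C8 bears a hydrogen, C7 belongs to a fused ring, C6 bears a methoxy group and C9 bears a bromine.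

A: N2 is the ring nitrogen bonded to C7, and O5 is a methoxy oxygen on the benzene ring. Which edges meet during the turn, how far does the twist go, and how tall is the barrier?

B: Geometries and energies were computed with OrbMol v2, a neural network potential.

A: Then take the shape first.

B: At the saddle point C7 faces C6 and C8 faces C9. The twist of one ring against the other is about 75° at the start, 5° at the saddle point and about 70° at the end.

A: How tight are the contacts on those edges?

B: Where C7 passes C6, N2···O5 closes to 2.52 Å at the saddle point. On the edge where C8 faces C9, the closest contact at the saddle point is H8···Br3 at 2.34 Å.

A: And what happens at the axis itself?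

B: At the start N1-C10 is 1.41 Å, at the saddle point 1.45 Å, at the end 1.41 Å. At the saddle point the angle C8-N1-C10 comes to 122°; it is 128° at the start and 128° at the end. At the saddle point the torsion C7-N1-C10-C9 comes to -178°.

A: Now the energies, please.

B: Gas-phase electronic energy is meant, and barriers count from the first minimum.

A: The path passes through a saddle point 28.8 kcal/mol above the start.

B: Only one starting conformer was followed.

A: The end lies at 0.0 kcal/mol against the start, which counts as level.

B: The potential was trained to reproduce ωB97M-V/def2-TZVPD.

A: And the other passage, with the opposite edges meeting?

B: Only this passage was computed, not the one that brings C7 past C9.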